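Two bonds have to form in `C1CC([C:3]([CH:6]=[C:7]=[O:1])=[O:9])C1.[CH2:2]=[O:8]>>C1CC([C:3]2=[CH:6][C:7](=[O:1])[O:8][CH2:2][O:9]2)C1`: O9-C2 and C7-O8. Let us write the rest on the board as well. C3-C6 gains double-bond character, and each of O9-C3, C6-C7 and C2-O8 drops to a single bond. The product, `O=C1C=C(C2CCC2)OCO1`, holds a new six-membered ring with two oxygens in it.

Now we change one thing. The partner becomes `[O:8]=[CH:2]C(F)(F)F`, and C2 carries a trifluoromethyl group where the hydrogen member has a hydrogen. The group sits directly on an atom that gains a bond. What does it do to the barrier? How far do the new bonds come in each member? What do we find on C2 and O8, and how evenly do the bonds change?

We need one convention on the board before any energy: unless something else is named, an energy here is an electronic energy at ωB97M-V/def2-TZVP on geometries from B3LYP-D3(BJ)/def2-SVP in the gas phase, and a barrier is counted from the separated molecules. With that agreed, we take the barrier, and from the hydrogen member to the trifluoromethyl member the barrier in electronic energy above the separated molecules at ωB97M-V/def2-TZVP//B3LYP-D3(BJ)/def2-SVP in the gas phase goes down by 1.4 kcal/mol, from 2.3 kcal/mol to 0.9 kcal/mol.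

Next we look inside each transition state, and we need a common language for bonds and charges: by bond order is meant the Wiberg bond order in the IAO basis, by charge the IAO charge, at B3LYP-D3(BJ)/def2-SVP. Overall, the transition state is early in both members. How do O9-C2 and C7-O8 stand against each other in the hydrogen member? O9-C2 and C7-O8 are about equally far along at the transition state of the hydrogen member. How far have the two new bonds come in the pair? The mean share of their change in bond order that the two forming bonds have made at the transition state of the trifluoromethyl member, 22%, is larger than that at the transition state of the hydrogen member, 16%. And how evenly do they change? The synchronicity at the transition state of the hydrogen member, 0.98, is larger than that at the transition state of the trifluoromethyl member, 0.80.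

Now we stay with the atom that bears the change: the charge on C2 at the transition state of the hydrogen member, 0.17 e, is more negative than that at the transition state of the trifluoromethyl member, 0.24 e. Its neighbour in the partner comes next: the charge on O8 at the transition state of the hydrogen member, -0.40 e, is more positive than that at the transition state of the trifluoromethyl member, -0.43 e. Then we turn to the two atoms they meet: the two members are about the same in the charge on O9 and the charge on C7, all at the transition state.

Where does the step end? The reaction energy in electronic energy between the separate, relaxed molecules of the two sides at ωB97M-V/def2-TZVP//B3LYP-D3(BJ)/def2-SVP in the gas phase for the trifluoromethyl member, -34.2 kcal/mol, is higher than that for the hydrogen member, -35.8 kcal/mol. Last, we put the two barriers side by side once more: the barrier in electronic energy above the separated molecules at B3LYP-D3(BJ)/def2-SVP in the gas phase for the trifluoromethyl member, -5.0 kcal/mol, is lower than that for the hydrogen member, -2.8 kcal/mol.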